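Start at the dichlorophenyl end of the drawing `CO[c:5]1cc(/C=C2\OC(O)=C(c3cc(Cl)cc(Cl)c3)C2=O)c[cH:7][c:6]1-[c:1]1[cH:2]ccc[c:8]1[O:3]C`, compound P. That ring sits on a ring holding an oxygen, a hydroxy group and a ketone. From there a carbon-carbon double bond leads out to a benzene ring, and the carbon opposite C6 on that ring carries this whole arm. At C6 we reach the moving part, the single bond to C1 of another benzene ring.

Now the partner, `CO[c:11]1ccc[c:12]([O:16]C)[c:14]1-[c:9]1[cH:13]c(C(=O)Nc2ccc(C(F)(F)F)cc2)cc[c:15]1[O:10]C`, compound Q. Begin at the trifluoromethyl group, cross its benzene ring, and pass through the amide nitrogen and carbonyl to a second benzene ring. On that ring, C9 is bonded to C14 of a further benzene ring, and that bond is the moving part.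

Each shows the passage of two joined aromatic rings through a common plane. Alike in both drawings is a single bond between benzene rings, with a methoxy group on each ring beside it. The neural network potential OrbMol v2 gave both geometries and energies. Next to the axis of compound P, C8 bears a methoxy group, C2 bears a hydrogen, C5 bears a methoxy group and C7 bears a hydrogen. Around C9-C14 of compound Q, C13 bears a hydrogen, C15 bears a methoxy group, C12 bears a methoxy group and C11 bears a methoxy group. The drawings part at C7 against C11, and that is the spot to watch.

Take compound P first and turn C1-C6 as a hinge. In the flat form of compound P C8 lines up with C7, and C2 with C5. The measure is gas-phase electronic energy, from the first minimum. Getting across takes a 9.8 kcal/mol barrier for compound P. One starting conformer of each molecule was followed. At the transition state the twist about C1-C6 of compound P comes to 0°; it is about 60° at the start and about 60° at the end. Where C8 of compound P passes C7, the nearest approach is O3···H7 at 1.92 Å. The end of compound P lies at 0.0 kcal/mol against the start, which counts as level. The potential was fitted to ωB97M-V in def2-TZVPD.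

Now turn compound Q on its hinge, C9-C14. At the saddle point C15 of compound Q faces C12 and C13 faces C11. The passage here demands a climb of 28.9 kcal/mol to the saddle point for compound Q. At the transition state the angle between the two ring planes of compound Q comes to 8°; it is about 70° at the start and about 70° at the end. Each molecule has one located saddle point here, and more may exist. At the transition state, where C15 of compound Q meets C12, O10···O16 is down to 2.41 Å. The end of compound Q lies at 0.1 kcal/mol against the start, which counts as level. Compound P passes over a barrier 19.1 kcal/mol lower than that of compound Q. Look again at the outer groups, the dichlorophenyl arm of compound P and the trifluoromethyl amide arm of compound Q. The molecules differ in more than the groups beside the axis.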